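Bonds to account for in `CO[C+]([CH:7]=[CH2:9])[C:2](Cl)=[CH2:4]>>COC1=[C:2](Cl)[CH2:4][CH2:9][CH+:7]1`: C9-C4 forms, C9-C7 drops to a single bond, and C2-C4 drops to a single bond.

As drawn, from left to right, this step is a 4 pi electrocyclic ring closure of a pentadienyl cation.

Notes to self on what the drawings hold. One new bond appears in this step, and the atoms of the other two listed bonds stay joined. Both structures are cations with a single formal positive charge, and the charge stands on a different carbon in each.

Reactant. The positive carbon has no label in the drawing, so I call it the methoxy carbon. It carries three groups: a methoxy group, a vinyl group and a chlorine-bearing alkenyl arm. The vinyl group is C7 and C9. C7 is bonded to the methoxy carbon and has one hydrogen, and C9 is a methylene end. The other arm is C2 and C4. C2 is bonded to the methoxy carbon and carries the chlorine, and C4 is a methylene end. Read from end to end, the carbon chain goes C9, C7, methoxy carbon, C2, C4. That makes five carbons, with the formal charge on the middle one and a double bond on each side of it.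

The reacting ends. C9 and C4 both carry two hydrogens and no other group. Their neighbours differ: next to C4 stands C2 with its chlorine, and next to C9 stands C7 with a hydrogen. The methoxy group stands on the carbon between C7 and C2.

Product. This is a five-membered carbon ring bearing a methoxy group and a chlorine. Going round it: the methoxy carbon, C2, C4, C9, C7, and back to the methoxy carbon. C4 and C9 are now neighbouring ring methylene groups, each with two hydrogens. The drawn double bond runs between the methoxy carbon and C2, so the methoxy group and the chlorine stand on the two ends of that double bond. C2 is thus doubly bonded in both drawings, to C4 in the reactant and to the methoxy carbon in the product. The formal positive charge now stands on C7, which keeps its one hydrogen and is bonded to the methoxy carbon and to C9.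

Counted from the minimum at the reactant end of the path, the energies are electronic, at B3LYP-D3(BJ)/def2-SVP in the gas phase; how far a bond has come is measured by the share made of its change in Wiberg bond order from end to end of the path. The barrier comes to 14.4 kcal/mol, the reaction energy to -14.8 kcal/mol. The saddle point in numbers: C9-C4 2.19 Å (bond order 0.39). There the forming bond has come 37% of its way; in its class, 180 steps computed alike, the median is 29% and eight of ten lie between 21% and 43%: this step lies inside that span. These steps split at their median reaction energy, -21.1 kcal/mol: the more downhill half has its saddle points at a median of 25%, the other half at 38%: in this class the bonds have come less far at the saddle points of the more downhill steps; this step is of the less downhill half. Over 154 classes computed alike the classes' saddle points lie at a median of 26% in the most downhill third of the classes, by their median reaction energies (-108.0 kcal/mol to -35.0 kcal/mol), of 39% in the middle third and of 51% in the third at the uphill end (-10.0 kcal/mol to +38.3 kcal/mol); this step's class, at -21.1 kcal/mol, stands in the middle third; for related steps textbooks know this direction, the more downhill the earlier the saddle point, as the Hammond postulate. In this step's class the bonds have come within 14 points of the class's median in eight of ten or more of the steps: so much to allow for on a next step of the class; less far the more downhill that next step is.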